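`C=C/[CH:9]=[CH:3]\[CH:2]=[CH:8]/[CH2:4]C1CCC1>>C=C[CH2:9]/[CH:3]=[CH:2]\[CH:8]=[CH:4]\C1CCC1`

`C=C/[CH:9]=[CH:3]\[CH:2]=[CH:8]/[CH2:4]N(C)C(C)=O>>C=C[CH2:9]/[CH:3]=[CH:2]\[CH:8]=[CH:4]\N(C)C(C)=O`

The two reactions drawn here belong to one class: read from left to right, each is a [1,5]-sigmatropic hydrogen shift.

What stays the same in both reactions is the open carbon chain and the work done on it. The cyclobutyl member and the acetyl(methyl)amino member each start from a triene with a vinyl group on C9, a double bond C3-C9, a single bond C2-C3 and a double bond C2-C8. C8 is bonded to C4, a saturated carbon that carries H4. The hydrogen moves along the chain from one end of the reacting stretch to the other: the H4-C4 bond breaks and the H4-C9 bond forms. C4-C8 rises to a double bond, C2-C3 rises to a double bond, C8-C2 drops to a single bond and C3-C9 drops to a single bond.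

One group differs, and it sits directly on a reacting atom: the substituent on C4, the carbon that gives up H4. In the cyclobutyl member it is a four-membered carbon ring, joined to C4 through one ring carbon. In the acetyl(methyl)amino member it is a nitrogen bonded to C4, and that nitrogen also carries a methyl group and an acetyl group. Each product has C9 as a methylene carbon between the vinyl group and a conjugated diene running over C3, C2, C8 and C4, with the changed group on C4 at the end of that diene.

A gap is called only where it is larger than 1.0 kcal/mol; the numbers compared are electronic energies at B3LYP-D3(BJ)/def2-SVP; a barrier means, for both members, the height above the reactant at its lowest located minimum; the energies in both media rest on the geometries optimised in the gas phase.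

The cyclobutyl member comes to a barrier of 39.7 kcal/mol in the gas phase, the acetyl(methyl)amino member to one of 35.3 kcal/mol: the two lie 4.4 kcal/mol apart, and the acetyl(methyl)amino member has the lower barrier.

In a conductor-like polarizable continuum model of toluene the barrier is 40.2 kcal/mol for the cyclobutyl member and 35.8 kcal/mol for the acetyl(methyl)amino member: the acetyl(methyl)amino member has the lower barrier, by 4.4 kcal/mol.

The change from the gas phase to the conductor-like model of toluene moves the cyclobutyl member's barrier by +0.5 kcal/mol and the acetyl(methyl)amino member's by +0.5 kcal/mol; the gap, the acetyl(methyl)amino member's barrier less the cyclobutyl member's, stays at -4.4 kcal/mol: unchanged to the tenth.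

For the 243 pairs counted in this class, which 139 reactions make up, the same change of medium moves a barrier by 0.3 kcal/mol in the median and a pair's gap by 0.1 kcal/mol, sizes without sign; eight of ten gaps move by 0.2 kcal/mol or less; of the 113 pairs with a called gap in the gas phase the order is the same in the conductor-like model of toluene for 109, the other way round for none and too close to call for 4; the class's count takes in this pair too.

Turning to a further pair of the class, take the gap in the gas phase as the estimate of the gap in the conductor-like model of toluene, usually to within 0.2 kcal/mol; a barrier by itself moves by 0.3 kcal/mol in the median, at least twice as far as a gap (0.1 kcal/mol); what is counted is what the change of medium does to a pair's gap, not the error of the continuum model.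

Here the gap moves by 0.0 kcal/mol, which is within the allowance of 0.2 kcal/mol; the acetyl(methyl)amino member has the lower barrier in the gas phase and in the conductor-like model of toluene alike: the order holds.

How often such an estimate holds was counted on some computed cases of the class; for further cases it may hold less often.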